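What does it take to tie both ends of a three-atom chain of carbon, sulfur and oxygen onto the two carbons of one triple bond?

The step as drawn is `[CH2:5]=[S+:4][O-:7].C[C:3]#[C:2]CC#N>>C[C:3]1=[C:2](CC#N)[CH2:5][S:4][O:7]1`. As drawn, from left to right, this step is a 1,3-dipolar cycloaddition of a sulfine (a thiocarbonyl oxide) to an alkyne. Partner A is `[CH2:5]=[S+:4][O-:7]`, which bears S4, C5 and O7, and partner B is `C[C:3]#[C:2]CC#N`, which bears C2 and C3.

Which bonds have to form? C5 joins C2 and O7 joins C3, and the ring that results holds five atoms: C2, C3, O7, S4 and C5. C5-S4 drops to a single bond. C2-C3 is drawn triple on the left and double on the right.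

Which groups flank the reacting atoms? C5 is a bare methylene end, C3 carries a methyl group, and C2 carries a methylene group that bears the cyano group. S4 stands between C5 and O7 in the ring.

How long are the two new bonds at the saddle point? The optimised structure has lengths of 2.15 Å for C5-C2 and 2.27 Å for O7-C3 at the transition state. It has a single imaginary frequency of 435i cm-1, and of the stretching of the two forming bonds in the imaginary mode, C5-C2 makes up 73%. The path runs in one stage.

How far has each bond come there? To put a figure on it, by bond order is meant the Wiberg bond order in the IAO basis, by charge the IAO charge, at B3LYP-D3(BJ)/def2-SVP. The bond order of O7-C3 at the transition state, 0.25, is smaller than that of C5-C2, 0.37. The two forming bonds have made 30% of their change in bond order on average at the transition state, and this is an early transition state. The bonds present from the start stand at C5-S4 with a bond order of 1.37 at the transition state, C2-C3 with a bond order of 2.41 and S4-O7 with a bond order of 1.18.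

Which partner gives electrons as the new bonds take shape? Two orbital gaps are open here, one for each direction. The gap from the HOMO of partner A to the LUMO of partner B at B3LYP-D3(BJ)/def2-SVP, 7.6 eV, is larger than the gap from the HOMO of partner B to the LUMO of partner A at B3LYP-D3(BJ)/def2-SVP, 5.2 eV. Partner B has given up 0.05 e of charge at the transition state.

What does it cost to bend each partner into the shape of the saddle point? Energies enter now, and unless something else is named, barriers are counted from the complex of the two partners and given in electronic energy, in the gas phase, at ωB97M-V/def2-TZVP//B3LYP-D3(BJ)/def2-SVP. The electronic distortion energy of partner A at B3LYP-D3(BJ)/def2-SVP in the gas phase, 12.5 kcal/mol, and that of partner B, 11.7 kcal/mol, are about the same. Set against that bending is an electronic interaction energy of -12.8 kcal/mol between the two distorted partners at the transition state at B3LYP-D3(BJ)/def2-SVP in the gas phase.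

How high is the step, then? On the geometries optimised at B3LYP-D3(BJ)/def2-SVP, the saddle point's and those of the minima on both sides, the barrier in electronic energy above the complex of the two partners in the gas phase comes to 21.4 kcal/mol at B3LYP-D3(BJ)/def2-SVP, 23.0 kcal/mol at M06-2X/6-31G(d), 24.1 kcal/mol at PBE0-D3(BJ)/def2-TZVP, 25.1 kcal/mol at ωB97X-D/def2-SVP and 28.1 kcal/mol at ωB97M-V/def2-TZVP.

And where does the step end? The finished ring has a C5-C2 distance of 1.51 Å at the product end of the path and an O7-C3 distance of 1.36 Å. The energy balance of the step is a reaction energy of -47.6 kcal/mol between the minima at the two ends of the path, in electronic energy at ωB97M-V/def2-TZVP//B3LYP-D3(BJ)/def2-SVP in the gas phase.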